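The reacting atoms of `Fc1cccc(-[c:7]2cc[c:10]([O:3][CH2:5][CH:1]=[CH2:6])[cH:4][cH:8]2)c1>>Fc1cccc([C:7]2=[CH:8][C@@H:4]([CH2:6][CH:1]=[CH2:5])[C:10](=[O:3])C=C2)c1` lie in an allyl ether of a substituted benzene ring: ring carbon C10 bears O3, O3 bears the methylene carbon C5, and C5 is joined to C1, the carbon with one hydrogen in the double bond C1-C6, whose far end C6 is a methylene carbon. Next to C10 in the ring stands C4, which bears one hydrogen, and next to C4 stands C8, also with one hydrogen. C7, the ring position para to C10, carries a fluorophenyl group, with the fluorine meta to the bond between the two rings. As drawn, from left to right, this step is a Claisen-type [3,3]-sigmatropic rearrangement of an allyl vinyl or allyl aryl ether, sulfide or amine. The product is a cyclohexadienone with C10 as its carbonyl carbon and O3 as its carbonyl oxygen. C4, next to the carbonyl, is a saturated ring carbon bearing one hydrogen and the allyl chain, and it is drawn as a stereocentre of one configuration. The new carbon-carbon bond is C4-C6, and O3-C5 breaks. C10-O3 rises to a double bond. In the chain, C1-C6 drops to a single bond and C5-C1 rises to a double bond, which makes C5 the methylene end of the allyl group on C4. In the ring, C4-C10 and C4-C8 each drop to a single bond, and C8-C7 rises to a double bond. The other double bond of the ring joins the two unlabelled carbons, one bonded to C10 and the other to C7. The two levels differ in how the energy is computed, not in the structures: the geometries are those of B3LYP-D3(BJ)/def2-SVP; electronic energies in the gas phase are used throughout; a reaction energy is the difference between the reactant and the product, each at its lowest located minimum. This step's reaction energy is 13.4 kcal/mol at M06-2X/def2-TZVP and 9.7 kcal/mol at ωB97M-V/def2-TZVP; that is a shift of -3.7 kcal/mol. Over 2,197 counted steps of this class, shifts run from -3.4 kcal/mol to -1.4 kcal/mol in eight cases of ten, with a median of -2.6 kcal/mol; this step is among those counted and lies under that span. With a further step of this class in hand, the class's rule gives that step's reaction energy at ωB97M-V/def2-TZVP as the one at M06-2X/def2-TZVP less 2.6 kcal/mol, give or take 1.2 kcal/mol, that span's farthest reach from its median; that margin is on the change of level alone. For this step the rule yields 13.4 kcal/mol less 2.6 kcal/mol, that is 10.8 kcal/mol, where ωB97M-V/def2-TZVP gives 9.7 kcal/mol; the difference, 1.1 kcal/mol, is inside the margin; a step beyond the span's end nearer the median can still lie inside the margin, which is the span's longer side.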